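I start with what is drawn: `CO[C:5](=O)[C@@:7]1(C)[CH:9]=[CH:6][C:2](c2cc(F)cc(F)c2)=[CH:1]1`. C7 is the quaternary ring carbon. It carries a methyl group and the ester group, bound through the ester carbon C5. The ring has five carbons: C7, C9, C6, C2 and C1. C7 has two ring neighbours, C9 and C1, and each of them bears a hydrogen. The difluorophenyl ring sits on C2, directly beside C1. C6 bears a hydrogen and stands between C9 and C2. I call C9 the remote neighbour. C1 is the neighbour next to the group.

Which bonds must change? The ester group has to leave C7, so C5-C7 breaks on either branch. The methyl group stays on C7. The ester carbon can land on either neighbour. That fixes the fork.

One branch is the shift to the remote carbon: `CO[C:5](=O)[C@@:7]1(C)[CH:9]=[CH:6][C:2](c2cc(F)cc(F)c2)=[CH:1]1>>CO[C:5](=O)[C@@H:9]1[C:7](C)=[CH:1][C:2](c2cc(F)cc(F)c2)=[CH:6]1`. There C5-C9 forms and C5-C7 breaks. C7-C1 and C6-C2 rise to double bonds; C9-C6 and C2-C1 drop to single bonds. I end at `COC(=O)[C@H]1C=C(c2cc(F)cc(F)c2)C=C1C`.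

The other branch is the shift towards the group: `CO[C:5](=O)[C@@:7]1(C)[CH:9]=[CH:6][C:2](c2cc(F)cc(F)c2)=[CH:1]1>>CO[C:5](=O)[C@H:1]1[C:7](C)=[CH:9][CH:6]=[C:2]1c1cc(F)cc(F)c1`. Here C5-C1 forms and C5-C7 breaks. C7-C9 and C2-C6 rise to double bonds; C1-C2 and C6-C9 drop to single bonds. I end at `COC(=O)[C@H]1C(C)=CC=C1c1cc(F)cc(F)c1`.

Now for what one would expect from the structures alone. The forecaster reasoned that the ester carbon would bridge the two ring termini at the transition state. It reasoned that the carbonyl would accept electrons and that the five ring carbons would take on cation character. It thought that positive charge would gather on the two chain ends and on the central atom of the chain. For the shift to C9 the forecaster reasoned that C2 would be that central atom. The aryl ring on it should stabilise that transition state, even with its two fluorines. The forecaster thought that in the shift to C1 the central atom would be C6 and that the aryl ring would do little. It also argued that the forming C1-C5 bond would suffer from the aryl group right beside it. The forecaster expected that the shift to the remote carbon would have the lower barrier and that the gap would be clear.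

Energies are given in electronic energy at ωB97M-V/def2-TZVP//B3LYP-D3(BJ)/def2-SVP in the gas phase, unless something else is named, and a barrier is counted from the reactant at its lowest located minimum. On the ordering of the two barriers, the blind forecast that the shift to the remote carbon path would have the lower barrier does not hold: the barrier in electronic energy above the reactant at its lowest located minimum at ωB97M-V/def2-TZVP//B3LYP-D3(BJ)/def2-SVP in the gas phase on the shift to the remote carbon path, 30.6 kcal/mol, is higher than that on the shift towards the group path, 29.4 kcal/mol. The blind forecast of 2.5 kcal/mol for the gap by which the shift to the remote carbon path would lie below the other, both barriers taken in electronic energy above the reactant at its lowest located minimum at ωB97M-V/def2-TZVP//B3LYP-D3(BJ)/def2-SVP in the gas phase, came out 3.7 kcal/mol too large.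

Now the fork itself: the barrier in electronic energy above the reactant at its lowest located minimum at ωB97M-V/def2-TZVP//B3LYP-D3(BJ)/def2-SVP in the gas phase of the shift towards the group path lies 1.2 kcal/mol below that of the shift to the remote carbon path. The shift towards the group path is favoured over the shift to the remote carbon path, of the paths computed.

What sets the two transition states apart? I go to the saddle points. Charges are IAO charges and bond orders are Wiberg bond orders in the IAO basis, at B3LYP-D3(BJ)/def2-SVP. The transition state is central in both paths. Next I compare the bonds that are changing. The two paths are about the same in the mean share of their change in bond order that the two forming and breaking bonds have made, the charge on C5, the charge on C7 and the synchronicity, all at the transition state.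

I move on to the carbon that receives the ester group. The receiving carbon on the one path is C9 with a charge of -0.15 e at the transition state of the shift to the remote carbon path. On the other path it is C1 with a charge of -0.15 e at the transition state of the shift towards the group path.

Then I look at the far side of each barrier, the two products. The reaction energy in electronic energy between the separate, relaxed molecules of the two sides at ωB97M-V/def2-TZVP//B3LYP-D3(BJ)/def2-SVP in the gas phase on the shift to the remote carbon path, -3.2 kcal/mol, is higher than that on the shift towards the group path, -4.4 kcal/mol.

One check remains on the barriers themselves. The barrier in electronic energy above the reactant at its lowest located minimum at B3LYP-D3(BJ)/def2-SVP in the gas phase on the shift towards the group path, 26.5 kcal/mol, is lower than that on the shift to the remote carbon path, 28.2 kcal/mol.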